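`FC(F)[C:8]([CH:2]=[C:6]=[O:9])=[O:7].C1C[C:4](=[O:5])C1`

A difluoromethyl group sits on C8, the ketone carbon that bears O7, while C4, the carbonyl carbon of the partner, stands in a four-membered ring: `FC(F)[C:8]([CH:2]=[C:6]=[O:9])=[O:7].C1C[C:4](=[O:5])C1>>FC(F)[C:8]1=[CH:2][C:6](=[O:9])[O:5][C:4]2(CCC2)[O:7]1`. As drawn, from left to right, this step is a [4+2] cycloaddition of an alpha-oxoketene with a carbonyl compound to a 1,3-dioxin-4-one.

On the left stands `[O:9]=[C:6]=[CH:2][C:8](=[O:7])C(F)F`, in which C8 carries O7 by a double bond and is joined by a single bond to C2, a carbon with one hydrogen. C2 is tied by a double bond to the ketene carbon C6, and C6 has O9 on its other side, also by a double bond. The partner is cyclobutanone, `[O:5]=[C:4]1CCC1`, with O5 on C4 and a ring methylene group on each side of C4. On the right stands `[O:9]=[C:6]1[CH:2]=[C:8](C(F)F)[O:7][C:4]2(CCC2)[O:5]1`, with a six-membered ring of C8, C2, C6, O5, C4 and O7. Two bonds are new in it, O7-C4 and C6-O5, and each joins an oxygen of one molecule to a carbon of the other. C4-O5 drops to a single bond, and C4 now belongs to both rings, with O5 and O7 on it. O7-C8 drops to a single bond, as does C2-C6. C8-C2 rises to a double bond, and the difluoromethyl group stands on this ring alkene carbon C8.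

The geometries come from B3LYP-D3(BJ)/def2-SVP and stay the same at both levels; electronic energies in the gas phase are used throughout; a reaction energy is the difference between the separate, relaxed molecules of the two sides. From B3LYP-D3(BJ)/def2-SVP to B3LYP-D3(BJ)/def2-TZVP this step's reaction energy goes from -29.4 kcal/mol to -21.5 kcal/mol; the shift is +7.9 kcal/mol. In this class, with 473 steps counted, the same change of level shifts the reaction energy by +7.6 kcal/mol in the median, by +6.4 kcal/mol to +9.2 kcal/mol in eight of ten; this step, one of those counted, lies inside that span. On a further step of the class, the estimate of the reaction energy at B3LYP-D3(BJ)/def2-TZVP is the value at B3LYP-D3(BJ)/def2-SVP plus 7.6 kcal/mol, give or take 1.6 kcal/mol (how far that span reaches from its median); such a margin covers the move from one level to the other and says nothing of the error left at the second. This step by the rule: -29.4 kcal/mol plus 7.6 kcal/mol comes to -21.8 kcal/mol; the calculation at B3LYP-D3(BJ)/def2-TZVP has -21.5 kcal/mol; the difference, 0.3 kcal/mol, is inside the margin. For steps of this kind the more reliable ωB97M-V/def2-TZVP puts the reaction energy about 6 kcal/mol lower than B3LYP-D3(BJ)/def2-TZVP does, which would make it about -28 kcal/mol for this step.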